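What happens between this nitrile sulfide and this ring ketone, and how high is the barrier of the step?

Start with what the drawing shows, and read it slowly: `FC(F)[C:7]#[N+:1][S-:6].C[C:9]1=[CH:5]CCC1=O>>C[C@:9]12C(=O)CC[C@H:5]1[S:6][N:1]=[C:7]2C(F)F`. As drawn, from left to right, this step is a 1,3-dipolar cycloaddition of a nitrile sulfide to an alkene.

Take the left-hand molecule, `FC(F)[C:7]#[N+:1][S-:6]`, atom by atom. C7 bears a difluoromethyl group and is triple-bonded to N1. N1 carries the formal positive charge. S6 is bonded to N1 alone, ends the chain and carries the formal negative charge.

Its partner, `C[C:9]1=[CH:5]CCC1=O`, is a ketone with a five-membered ring. The double bond of that ring joins C9 and C5. C9 bears a methyl group and is bonded to the carbonyl carbon. C5 bears one hydrogen and is bonded to a ring methylene group.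

Now read across the arrow. Two bonds form. C7-C9 joins the carbon end of the nitrile sulfide to the alkene carbon with the methyl group. S6-C5 joins the sulfur end to the alkene carbon with the hydrogen. C9-C5 drops to a single bond. C7-N1 is drawn triple on the left and double on the right, and the formal charges on N1 and S6 are gone on the right.

The product, `C[C@:9]12C(=O)CC[C@H:5]1[S:6][N:1]=[C:7]2C(F)F`, holds a new five-membered ring, fused to the ketone ring, with sulfur and nitrogen bonded to each other inside it. C9 now has four carbon neighbours, C5 bears S6 and its hydrogen, and C7 bears the difluoromethyl group and is double-bonded to N1.

On geometries from B3LYP-D3(BJ)/def2-SVP throughout: electronic energies in the gas phase, with barriers from the complex of the two partners. Counted from the separated molecules this step's barrier at B3LYP-D3(BJ)/def2-SVP is negative, -0.2 kcal/mol: the two first bind to a complex 13.2 kcal/mol below them, and the saddle point still lies below where they started; so the barriers here count from that complex. The depth of the complex is no sharp number here: in a double-zeta basis close partners borrow each other's basis functions, and that lowers both the complex and the transition state by a few kcal/mol against the separated molecules. At B3LYP-D3(BJ)/def2-SVP this step's barrier is 13.0 kcal/mol, at ωB97M-V/def2-TZVP 14.9 kcal/mol: a move by +1.9 kcal/mol. For that change the class's median is +2.8 kcal/mol over 667 steps computed alike; eight of ten lie between +1.7 kcal/mol and +4.0 kcal/mol; this step lies inside that span. The barrier at B3LYP-D3(BJ)/def2-SVP with the class's median added came within 1.2 kcal/mol of the barrier at ωB97M-V/def2-TZVP in eight of ten or more of these steps: allow for as much on a next step of the class. This step's own sum, 15.8 kcal/mol, misses its barrier at ωB97M-V/def2-TZVP by 0.9 kcal/mol: within the allowance; without the median added the miss is 1.9 kcal/mol; this step is itself among the 667 steps counted.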